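I begin with what the forecaster could see. It saw the structures, the bonds that change, the level and the medium. It saw no number of the calculation: no energy, no length, no bond order. I lay out the same drawing for myself and work from there.

The reaction as drawn is `COC(=O)[N:5]=[N+:6]=[N-:4].COC(=O)C[C:9](C)=[CH2:1]>>COC(=O)C[C@@:9]1(C)[N:4]=[N:6][N:5](C(=O)OC)[CH2:1]1`.

The step drawn here, read from left to right, is a 1,3-dipolar cycloaddition of an azide to an alkene.

Partner A is `COC(=O)[N:5]=[N+:6]=[N-:4]`, which bears N4, N5 and N6, and partner B is `[CH2:1]=[C:9](C)CC(=O)OC`, which bears C1 and C9.

Now I read the drawing. Partner A is a chain of three nitrogens. N5 sits at one end and carries the methoxycarbonyl group. N6 stands in the middle with the formal plus charge. N4 stands at the other end with the formal minus charge. Partner B has a double bond between C1 and C9. C1 is a terminal methylene. C9 carries a methyl group and a methylene that bears the methyl ester group.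

Two bonds form: N5-C1 and N4-C9. C1-C9 drops to a single bond. N5-N6 drops to a single bond. The new ring has five atoms: N4, N6, N5, C1 and C9. The methoxycarbonyl group stays on N5 in the product. The methyl group and the ester arm stay on C9, which ends up with no hydrogen.

What must be decided before any number? Three things: where the new bonds stand at the saddle point, how high the climb is, and what the saddle point looks like. I follow the forecaster on these.

The forecaster reasoned that the group on N5 would lower the empty orbital of the azide. It reasoned that the filled orbital of the alkene would donate into that empty orbital. The forecaster argued that the alkyl groups on C9 would push density toward C1. That end should be the more nucleophilic one. The forecaster judged the ester of partner B too remote to change the alkene electronically. It expected a short N5-C1 at the transition state. N4-C9, to the fully substituted carbon, should be considerably longer. The forecaster judged the two partners reasonably matched. It guessed a figure for the barrier from that match, counted from the complex. The forecaster judged the transition state to be central.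

Now the calculation. I commit to an order of my own: lengths, then energies, then bond orders.

The optimised structure has an N5-C1 distance of 2.17 Å at the transition state. The forecast of 2.05 Å for N5-C1 turned out 0.12 Å too short, which counts as a hit.

At the other new bond I find an N4-C9 distance of 2.17 Å. The forecast of 2.45 Å for N4-C9 turned out 0.28 Å too long.

The finished ring gives the yardstick for both, with an N5-C1 distance of 1.46 Å at the product end of the path and an N4-C9 distance of 1.50 Å.

Next I need energies. What follows is free energy (low modes after Grimme, 1 M) at ωB97M-V/def2-TZVP on geometries from B3LYP-D3(BJ)/def2-SVP in the gas phase, with each barrier counted from the complex of the two partners, wherever nothing else is named.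

What does it cost to bring each partner into shape? The electronic distortion energy of partner A at B3LYP-D3(BJ)/def2-SVP in the gas phase, 22.7 kcal/mol, is larger than that of partner B, 6.9 kcal/mol.

What comes back from the contact between them? Here I find an electronic interaction energy of -15.5 kcal/mol between the two distorted partners at the transition state at B3LYP-D3(BJ)/def2-SVP in the gas phase.

I write the balance down in one line. The 22.7 kcal/mol of electronic energy to distort partner A, the 6.9 kcal/mol of electronic energy to distort partner B and the electronic interaction energy of -15.5 kcal/mol between them add up to the barrier of 14.1 kcal/mol in electronic energy above the separated molecules at B3LYP-D3(BJ)/def2-SVP in the gas phase.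

The frontier orbitals of the two partners are the next thing to look at. The gap from the HOMO of partner A to the LUMO of partner B at B3LYP-D3(BJ)/def2-SVP, 8.3 eV, is larger than the gap from the HOMO of partner B to the LUMO of partner A at B3LYP-D3(BJ)/def2-SVP, 5.3 eV.

Now the climb I set out to find. The calculation arrives at a barrier of 28.6 kcal/mol above the complex of the two partners, in free energy (low modes after Grimme, 1 M) at ωB97M-V/def2-TZVP//B3LYP-D3(BJ)/def2-SVP in the gas phase. The blind forecast of 24.0 kcal/mol for the barrier in free energy (low modes after Grimme, 1 M) above the complex of the two partners at ωB97M-V/def2-TZVP//B3LYP-D3(BJ)/def2-SVP in the gas phase turned out 4.6 kcal/mol too low.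

What about the whole step? It comes with a reaction energy that comes to -20.4 kcal/mol between the minima at the two ends of the path, in free energy (low modes after Grimme, 1 M) at ωB97M-V/def2-TZVP//B3LYP-D3(BJ)/def2-SVP in the gas phase. The path has a single stage.

One question remains: how far have the bonds come at the saddle point? The charges are IAO charges and the bond orders are of Wiberg's kind, in the IAO basis, at B3LYP-D3(BJ)/def2-SVP.

The new bonds show N5-C1 with a bond order of 0.30 at the transition state and N4-C9 with a bond order of 0.32.

Among the old bonds stand C1-C9 with a bond order of 1.53, N5-N6 with a bond order of 1.36 and N6-N4 with a bond order of 2.14.

I put the new bonds on a scale from start to finish. N5-C1 stands at 31% of its change in bond order, and N4-C9 stands at 34% of its change in bond order.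

One figure remains for the pair. The two forming bonds have made 33% of their change in bond order on average.

The blind forecast that the transition state would be central does not hold: the saddle point is early.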